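In `FC(F)(F)c1cccc([C:4]2=[CH:8][CH2:7]O[CH2:6]2)c1>>FC(F)(F)c1cccc(-[c:4]2[cH:8][cH:7]o[cH:6]2)c1.[H][H]`, H7-H6 forms. H7-C7 and C6-H6 break. As drawn, from left to right, this step is a loss of dihydrogen from a five-membered ring (a 1,4-elimination across the ring).

The reactant, `FC(F)(F)c1cccc([C:4]2=[CH:8][CH2:7]O[CH2:6]2)c1`, is a dihydrofuran that carries an aryl group. Its five-membered ring runs from C4 to C8, on to C7, through the ring oxygen to C6, and back to C4. The one double bond of this ring joins C4 and C8. C7 and C6 are the two methylene carbons of the ring, and each is bonded to the ring oxygen. C7 carries H7 and a second hydrogen; C6 carries H6 and a second hydrogen. The two hydrogens that leave are therefore bonded to different ring carbons, and those carbons are linked through the ring oxygen on one side and through C8 and C4 on the other. C8 carries one hydrogen, which stays in place. C4 carries no hydrogen; its substituent is a phenyl ring, and that ring bears a trifluoromethyl group in the meta position relative to the link to C4.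

Three carbon-carbon bonds of the five-membered ring change their order in the same step. C7-C8 and C4-C6 gain double-bond character, and C8-C4 drops to a single bond. The organic product, `FC(F)(F)c1cccc(-[c:4]2[cH:8][cH:7]o[cH:6]2)c1`, is a furan in which C7 and C6 now bear one hydrogen each, and H7 and H6 depart as `[H][H]`.

Counted from the reactant at its lowest located minimum: electronic energies, gas phase, geometries from B3LYP-D3(BJ)/def2-SVP throughout.

+1.6 kcal/mol: by so much this step's barrier moves from B3LYP-D3(BJ)/def2-SVP, 51.4 kcal/mol, to B3LYP-D3(BJ)/def2-TZVP, 53.0 kcal/mol. The 149 steps of its class computed alike show +0.9 kcal/mol in the median for that change, eight of ten between +0.3 kcal/mol and +1.7 kcal/mol: this step lies inside that span. A next step of this class computed alike: its barrier at B3LYP-D3(BJ)/def2-SVP plus the class's median, give or take 0.8 kcal/mol, is what to expect at B3LYP-D3(BJ)/def2-TZVP: it held in eight of ten or more of these steps. For this step the sum is 52.3 kcal/mol and the barrier at B3LYP-D3(BJ)/def2-TZVP 53.0 kcal/mol: 0.7 kcal/mol apart, within the allowance.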